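The forecaster could see the two drawn sides of the step, `C[CH:9]([OH:6])[CH2:1]C[CH:2]=[O:4]>>C1[CH:2]([OH:4])[CH2:1]1.C[CH:9]=[O:6]`, the list of bonds that change, and the method to be used. It could see no energy, no length and no bond order.

What do the structures themselves say? The reactant `C[CH:9]([OH:6])[CH2:1]C[CH:2]=[O:4]` carries a hydroxyl group on C9 and an aldehyde group at C2. C1-C9 breaks, and C9 leaves with O6 as `C[CH:9]=[O:6]`. C2-C1 forms, which closes the three-membered ring of `[OH:4][CH:2]1C[CH2:1]1`. O6-H6 breaks and O4-H6 forms, so the hydrogen passes from one oxygen to the other. The six reacting atoms make one ring at the transition state.

How high should the barrier be? The forecaster reasoned that cutting a plain carbon-carbon single bond would be costly. It reasoned further that closing a small ring while the hydrogen reaches across to O4 should add to the cost. From these two points it guessed its barrier.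

Where should the transition state lie? The forecaster thought that the products would lie above the reactant in energy. It concluded that the transition state should look like the products, and it expected a late one.

What lengths should follow from that? The forecaster expected C2-C1 to be within bonding range already, since it thought that ring closure would trail the cleavage only slightly. It expected H6 to sit closer to O4 than to O6, with the new bond to O4 still somewhat stretched.

Now the geometry of the saddle point. The calculation gives 1.87 Å for C2-C1 and 1.20 Å for O4-H6 and 2.16 Å for C1-C9 and 1.19 Å for O6-H6 at the transition state. For reference, the path starts with C1-C9 at 1.55 Å at the reactant end of the path and O6-H6 at 0.97 Å. It finishes with C2-C1 at 1.51 Å at the product end of the path and O4-H6 at 0.98 Å.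

How far have the bonds changed at that point? A convention is needed here: by bond order is meant the Wiberg bond order in the IAO basis, by charge the IAO charge, at B3LYP-D3(BJ)/def2-SVP. By this measure, the four forming and breaking bonds have made 51% of their change in bond order on average at the transition state. The calculation also finds that C2-C1, O4-H6 and O6-H6 are about equally far along at the transition state, and it gives a synchronicity of 0.97 at the transition state. As for the course of the reaction, the path has a single stage.

What moves at the saddle point? The calculation gives a single imaginary frequency of 1105i cm-1. Within that mode, of the stretching of the four forming and breaking bonds in the imaginary mode, O4-H6 makes up 49%, and of the stretching of the four forming and breaking bonds in the imaginary mode, O6-H6 makes up 47%.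

What does the climb cost? On the energies, barriers are counted from the minimum at the reactant end of the path; unless something else is named they are given in electronic energy, in the gas phase, at ωB97M-V/def2-TZVP//B3LYP-D3(BJ)/def2-SVP. The calculation gives a barrier of 63.7 kcal/mol in electronic energy above the minimum at the reactant end of the path at ωB97M-V/def2-TZVP//B3LYP-D3(BJ)/def2-SVP in the gas phase. For the whole step it gives a reaction energy of 26.5 kcal/mol in electronic energy between the minima at the two ends of the path at ωB97M-V/def2-TZVP//B3LYP-D3(BJ)/def2-SVP in the gas phase.

The verdicts come item by item. On the barrier: the blind forecast of 55.0 kcal/mol for the barrier in electronic energy above the minimum at the reactant end of the path at ωB97M-V/def2-TZVP//B3LYP-D3(BJ)/def2-SVP in the gas phase came out 8.7 kcal/mol too low. On the place of the transition state: the blind forecast that the transition state would be late does not hold: this is a central transition state. On the ring-closing bond: the blind forecast of 1.98 Å for C2-C1 at the transition state came out 0.11 Å too long, which counts as a hit. On the bond from the hydrogen to O4: the forecast of 1.15 Å for O4-H6 came out 0.05 Å too short, which counts as a hit.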